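Question: how does `CC=C=NC=C(C)C` close to `C/C=C1/N=CC1(C)C`, where along the path does the transition state lie, and how high is the barrier?

Start with the labelled structures, `CC=[C:3]=[N:5][CH:2]=[C:4](C)C>>C/C=[C:3]1/[N:5]=[CH:2][C:4]1(C)C`. In the reactant C3 is the middle carbon of a cumulated unit: on one side it is doubly bonded to a carbon that carries a methyl group and a hydrogen, on the other side it is doubly bonded to N5. N5 is singly bonded to C2, which carries one hydrogen. C2 is doubly bonded to C4, and C4 carries two methyl groups. The chain C3, N5, C2, C4 is open in the reactant. In the product these atoms make up a four-membered ring, and the carbon bearing the methyl group stays outside the ring, still doubly bonded to C3.

Reading the two drawings against each other gives the bond changes. C4-C3 forms. C4-C2 drops to a single bond. C2-N5 rises to a double bond. N5-C3 drops to a single bond. The reacting atoms form a ring of four atoms at the transition state.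

Three things are open. How long is the new bond at the start and toward the end of the stretch in which the bonds change? Where in that stretch does the transition state lie? Do the bonds change in one go or in separate phases?

Two conventions come first. For the energies, what follows is electronic energy at B3LYP-D3(BJ)/def2-SVP in the gas phase wherever nothing else is named, with each barrier counted from the minimum at the reactant end of the path. For the bonding, the bond orders are of Wiberg's kind, in the IAO basis and the charges are IAO charges.

Now walk along the path and watch the distance between the dimethyl-bearing C4 and the cumulated C3. Near the reactant end, at 1% of the stretch of the path in which the bonds change the electronic energy at B3LYP-D3(BJ)/def2-SVP in the gas phase is 30.5 kcal/mol above the minimum at the reactant end of the path, with C4-C3 at 2.45 Å (bond order 0.12).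

The next thing to locate is the top of the profile. In the calculation, the transition state comes at 40% of the stretch of the path in which the bonds change. As a verdict on its character, judged by how far the bond changes have come, the transition state is central. For the new bond itself, C4-C3 reaches half of its change at 44% of the stretch of the path in which the bonds change. On the question of phases, along the path the bonds change in one stage.

Beyond the top, look again at the same two carbons, now on the product side. There, at 75% of the stretch of the path in which the bonds change the electronic energy at B3LYP-D3(BJ)/def2-SVP in the gas phase is 30.6 kcal/mol above the minimum at the reactant end of the path, with C4-C3 at 1.86 Å (bond order 0.80).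

What remains is the height of the climb. The path's own level yields a 42.5 kcal/mol barrier in electronic energy above the minimum at the reactant end of the path at B3LYP-D3(BJ)/def2-SVP in the gas phase. A single-point energy on the same geometries comes out as a 40.8 kcal/mol barrier in electronic energy above the minimum at the reactant end of the path at ωB97M-V/def2-TZVP//B3LYP-D3(BJ)/def2-SVP in the gas phase.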